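Look first at what sits on the reacting atoms, taking the phenyl member as drawn: `c1ccc([C:2]#[N+:8][CH2-:4])cc1.COC(=O)C[C:1]#[CH:3]>>COC(=O)C[C:1]1=[CH:3][CH2:4][N:8]=[C:2]1c1ccccc1`. The alkyne partner `[CH:3]#[C:1]CC(=O)OC` is the same in all four members. Its end carbon C3 carries a hydrogen. Its inner carbon C1 carries a methylene, and that methylene leads to a methyl ester. The other partner is a chain of three atoms: C2, then N8 with a formal positive charge, then C4, a methylene end with a formal negative charge. C2 and N8 are joined by a triple bond as drawn.

Across the two partners, C2-C1 forms and C4-C3 forms, and these are the two new bonds drawn in every member. The product `COC(=O)CC1=CCN=C1c1ccccc1` holds a five-membered ring with one nitrogen in it and two double bonds, one between carbons and one between carbon and nitrogen. The ester arm hangs off that ring.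

The one thing that changes from member to member is the group on C2. That group stands directly on a reacting atom, and C2 has to meet C1, the alkyne carbon with the ester arm. So the varied group and the ester arm end up on neighbouring ring atoms. The members fall into three kinds as drawn. Two carry a benzene ring: `[CH2-:4][N+:8]#[C:2]c1ccccc1` has phenyl, and `[CH2-:4][N+:8]#[C:2]c1ccc(F)cc1` has 4-fluorophenyl, with the fluorine on the ring carbon opposite the one bonded to C2. One carries a saturated chain: `[CH2-:4][N+:8]#[C:2]CC` has ethyl, joined to C2 through its methylene. The last, `C#[N+][CH2-]`, has hydrogen.

From the structures one would expect the group on C2 to matter in two ways: how ready the three-atom partner is to react, and how much the group gets in the way at C1. The forecaster thought that anything spreading charge or pulling it away from this partner would raise the barrier. The forecaster reasoned that hydrogen would leave the partner small and reactive and the way to C1 open. It expected the lowest barrier for that member. Ethyl should get in the way a little at C1, and the forecaster expected a barrier just above that of hydrogen. A benzene ring on C2 should spread the charge of the partner and should also have to turn near the ester arm. The forecaster judged that both effects would push the barrier up and expected phenyl to come third. The forecaster reasoned that a para fluorine would drain a little further density from the partner at no cost in room. It expected 4-fluorophenyl to have the highest barrier of the four.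

Here the level is ωB97M-V/def2-TZVP//B3LYP-D3(BJ)/def2-SVP in the gas phase, energies are told in electronic energy and a barrier is measured from the separated molecules, save where something else is named. The blind forecast that the barriers would rise in the order the hydrogen member, the ethyl member, the phenyl member and the 4-fluorophenyl member does not hold: in rising order of the barrier in electronic energy above the separated molecules at ωB97M-V/def2-TZVP//B3LYP-D3(BJ)/def2-SVP in the gas phase: the phenyl member, 5.4 kcal/mol, and the ethyl member, 5.5 kcal/mol, and the 4-fluorophenyl member, 5.9 kcal/mol, about the same; the hydrogen member, 7.4 kcal/mol. The four barriers span a range of 2.0 kcal/mol between the lowest and the highest value of the barrier in electronic energy above the separated molecules at ωB97M-V/def2-TZVP//B3LYP-D3(BJ)/def2-SVP in the gas phase in the series.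

What else moves from member to member? How much energy does each ring closure release? In rising order of the reaction energy in electronic energy between the separate, relaxed molecules of the two sides at ωB97M-V/def2-TZVP//B3LYP-D3(BJ)/def2-SVP in the gas phase: the ethyl member, -98.6 kcal/mol; the phenyl member, -97.3 kcal/mol, and the 4-fluorophenyl member, -97.1 kcal/mol, and the hydrogen member, -96.7 kcal/mol, about the same.

Next comes the state of the two new bonds at the top of the climb. Bond orders are Wiberg bond orders in the IAO basis and charges are IAO charges, at B3LYP-D3(BJ)/def2-SVP. In the phenyl member, C2-C1 stands at 19% of its change in bond order at the transition state of the phenyl member, and C4-C3 stands at 21% of its change in bond order. C4-C3 and C2-C1 are about equally far along at the transition state of the phenyl member. The member with hydrogen on C2 gives a close look at the same two bonds: C2-C1 stands at 19% of its change in bond order at the transition state of the hydrogen member, and C4-C3 stands at 22% of its change in bond order. C4-C3 and C2-C1 are about equally far along at the transition state of the hydrogen member. C4-C3 and C2-C1 are about equally far along at the transition state of the ethyl member, and C4-C3 and C2-C1 are about equally far along at the transition state of the 4-fluorophenyl member. The transition state is early in all four members.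

Last, the charges, beginning with the atom that carries the group. In rising order of the charge on C2 at the transition state: the hydrogen member, -0.13 e; the ethyl member, 0.02 e, and the 4-fluorophenyl member, 0.03 e, and the phenyl member, 0.04 e, about the same. The other three ring carbons of the hydrogen member carry -0.22 e on C4 at the transition state of the hydrogen member, -0.04 e on C1 and -0.26 e on C3. The phenyl member carries -0.23 e on C4 at the transition state of the phenyl member, -0.04 e on C1 and -0.25 e on C3.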